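`C[N+:2](=[CH2:10])[C-:4](C1OCCO1)[CH:5]=[C:3](C)[CH3:9]`

As drawn, C10 is a methylene end on N2 and C9 is one of the two methyl groups on C3: `C[N+:2](=[CH2:10])[C-:4](C1OCCO1)[CH:5]=[C:3](C)[CH3:9]>>C[N:2]([CH3:10])/[C:4](C1OCCO1)=[CH:5]\[C:3](C)=[CH2:9]`. As drawn, from left to right, this step is a [1,6] shift of hydrogen from a methyl group, cis to the dipole on the far carbon of the vinyl group, to the methylene end of a vinyl azomethine ylide, giving an N-methyl-1-aminodiene.

What does the reactant hold at its other atoms? N2 carries the positive formal charge and a further methyl group. C4, between N2 and C5, carries the negative formal charge and a dioxolane ring, joined through the carbon between its two oxygens. C5 bears one hydrogen and a double bond to C3.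

Which bonds change? H9 passes from C9 to C10: H9-C9 breaks and H9-C10 forms. Along the chain, N2-C10 drops to a single bond, C3-C5 drops to a single bond, C5-C4 rises to a double bond and C9-C3 rises to a double bond.

What is new in the product, `[CH2:9]=[C:3](C)/[CH:5]=[C:4](/C1OCCO1)[N:2](C)[CH3:10]`? It bears no formal charge. C10 is a second methyl group on N2, and C9 is a methylene end on C3.

Gas phase, electronic energies, barriers from the reactant at its lowest located minimum; the geometries come from B3LYP-D3(BJ)/def2-SVP. This step's barrier is 7.2 kcal/mol at B3LYP-D3(BJ)/def2-SVP and 8.8 kcal/mol at B3LYP-D3(BJ)/def2-TZVP: it moves by +1.6 kcal/mol. Computed alike, 127 steps of its class show a median move of +2.2 kcal/mol; eight of ten moves range from +1.8 kcal/mol to +2.5 kcal/mol: this step lies under the lower end of that span. The barrier at B3LYP-D3(BJ)/def2-TZVP of a next step computed alike is estimated by its barrier at B3LYP-D3(BJ)/def2-SVP with the class's median added, give or take 0.4 kcal/mol: among the steps counted the allowance covered eight of ten or more. Taken as it is, this step's barrier at B3LYP-D3(BJ)/def2-SVP misses the one at B3LYP-D3(BJ)/def2-TZVP by 1.6 kcal/mol; once the median is added the distance is 0.6 kcal/mol (the sum: 9.4 kcal/mol): outside the allowance. This step is itself among the 127 steps counted.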